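How high is the climb when these two molecules join, and do the bonds change in one move or in several? On the page the step looks like this: `C[C:9]#[CH:8].CC(=O)OC[S:6][OH:2]>>CC(=O)OC[S@@:6](/[CH:8]=[CH:9]/C)=[O:2]`. The step drawn here, read from left to right, is a syn addition of a sulfenic acid to an alkyne over five centres, giving the vinyl sulfoxide. Partner A is `[CH:8]#[C:9]C`, which bears C8 and C9, and partner B is `CC(=O)OC[S:6][OH:2]`, which bears O2, H2 and S6.

Partner A is a terminal alkyne: C8 carries the terminal hydrogen and C9 carries a methyl group. In partner B, the sulfur S6 is bound to O2, and O2 bears H2. On its other side, S6 holds a methylene group that leads through an oxygen to an acetyl group. Reading across the arrow, two bonds form, C9-H2 and C8-S6, and one breaks, O2-H2. The C9-C8 triple bond drops to a double bond, and the S6-O2 single bond rises to a double bond. H2 ends on the methyl-bearing carbon, and S6 ends on the terminal carbon.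

That leaves several things to ask. How far has each of these bonds come at the top of the path? Does the hydrogen shift run with the other changes or apart from them? Which partner gives up electrons, and what does each pay to bend into shape?

The bond orders are of Wiberg's kind, in the IAO basis and the charges are IAO charges, at B3LYP-D3(BJ)/def2-SVP. The optimised saddle point has C9-H2 at 1.39 Å and C8-S6 at 2.38 Å and O2-H2 at 1.20 Å at the transition state. Partner B starts out with O2-H2 at 0.98 Å at the reactant end of the path. Counted in bond order, C9-H2 has covered 41% of the way to its product bond order at the transition state, C8-S6 has covered 43% of the way to its product bond order and O2-H2 has covered 42% of the way to its product bond order. This is a central transition state. And the hydrogen on its way across? Along the path O2-H2 and C9-H2 change together. The path has a single stage.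

Which way do the electrons go? Partner B has given up 0.11 e of charge at the transition state, and partner A has taken up 0.11 e of charge at the transition state.

Now the price of all this. Unless something else is named, barriers are counted from the separated molecules and given in electronic energy, in the gas phase, at ωB97M-V/def2-TZVP//B3LYP-D3(BJ)/def2-SVP. The calculation arrives at a 23.9 kcal/mol barrier at ωB97M-V/def2-TZVP//B3LYP-D3(BJ)/def2-SVP in the gas phase, in electronic energy, above the separated molecules. What does each partner pay to bend into shape? The electronic distortion energy of partner A at B3LYP-D3(BJ)/def2-SVP in the gas phase, 18.0 kcal/mol, is smaller than that of partner B, 29.9 kcal/mol. Between the bent partners the calculation has an electronic interaction energy of -30.2 kcal/mol between the two distorted partners at the transition state at B3LYP-D3(BJ)/def2-SVP in the gas phase. Where does the step end? The balance for the whole step is a -23.1 kcal/mol reaction energy at ωB97M-V/def2-TZVP//B3LYP-D3(BJ)/def2-SVP in the gas phase, in electronic energy, between the separate, relaxed molecules of the two sides.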